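`C/[CH:2]=[S+:9]/[O-:5].FC(F)(F)[C:8]#[C:7]C(F)(F)F>>C[C@@H:2]1[S:9][O:5][C:7](C(F)(F)F)=[C:8]1C(F)(F)F`

`C1COC(/[CH:2]=[S+:9]/[O-:5])O1.FC(F)(F)[C:8]#[C:7]C(F)(F)F>>FC(F)(F)[C:8]1=[C:7](C(F)(F)F)[O:5][S:9][C@@H:2]1C1OCCO1`

One class holds both reactions shown: taken from left to right as drawn, either one is a 1,3-dipolar cycloaddition of a sulfine (a thiocarbonyl oxide) to an alkyne.

Same in the methyl member and the 1,3-dioxolan-2-yl member: the alkyne on the left-hand side, with C7 triple-bonded to C8 and a trifluoromethyl group on each of these carbons. Beside it stands the sulfine, with C2 double-bonded to S9 and S9 bonded to O5, drawn with a positive charge on S9 and a negative charge on O5. The right-hand side of each reaction is one molecule, and it holds a five-membered ring running C2, S9, O5, C7, C8 and back to C2.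

Bond changes, once for both reactions: C2-C8 forms and O5-C7 forms, and these two new bonds link the alkyne to the sulfine. C2-S9 drops to a single bond. C8-C7 drops from a triple to a double bond. The charges on S9 and O5 are gone from the drawing of the right-hand side.

The one group that changes is the substituent on C2: a methyl group in the methyl member, and in the 1,3-dioxolan-2-yl member a five-membered ring with two oxygens, attached through the carbon between those oxygens. On both sides of each reaction this group sits directly on C2, an atom whose bonds change. At the left, C2 is the sulfine carbon; at the right, it is the ring carbon bonded to S9 and C8.

The reaction energies compared are electronic ones, from the single level B3LYP-D3(BJ)/def2-SVP; right-hand side less left-hand side, taken between the separate, relaxed molecules of the two sides: that is either member's reaction energy; reactants and products keep their gas-phase structures, and the solvent model is applied to these in a single-point calculation; two reaction energies within 1.0 kcal/mol of each other are too close to call; otherwise the more negative one is named as the lower.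

For the reaction energy in the gas phase the calculation returns -71.8 kcal/mol for the methyl member and -76.8 kcal/mol for the 1,3-dioxolan-2-yl member; the difference comes to 5.0 kcal/mol, and the lower value belongs to the 1,3-dioxolan-2-yl member.

The reaction energies in a conductor-like polarizable continuum model of acetonitrile are -68.5 kcal/mol (the methyl member) and -73.5 kcal/mol (the 1,3-dioxolan-2-yl member): a difference of 5.0 kcal/mol, and the 1,3-dioxolan-2-yl member lies lower.

Subtracting the methyl member's reaction energy from the 1,3-dioxolan-2-yl member's gives the energy of a formal exchange: the 1,3-dioxolan-2-yl member's reaction forwards, the methyl member's backwards.

On going from the gas phase to the conductor-like model of acetonitrile the reaction energy of the methyl member shifts by +3.3 kcal/mol, the one of the 1,3-dioxolan-2-yl member by +3.3 kcal/mol: the difference stays at -5.0 kcal/mol, the same to the tenth.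

Within the class (566 counted pairs from 461 reactions), the median sizes are 4.7 kcal/mol for the shift of a reaction energy and 0.5 kcal/mol for the change of a difference; in eight pairs out of ten the change stays at 1.0 kcal/mol or less; of 435 pairs with a lower member in the gas phase, that member is still the lower in the conductor-like model of acetonitrile in 411, the other one in 1, and the call is too close in 23; that count includes this pair.

Looking ahead to the next pair of this class, take the difference as it stands in the gas phase and use that value in the conductor-like model of acetonitrile: eight pairs out of ten stay within 1.0 kcal/mol; of the 435 ranked pairs the ranking survives in 411; single reaction energies are shifted at least twice as much, 4.7 kcal/mol against 0.5 kcal/mol in the median; the counts compare one setting with the other and give no verdict on the continuum model.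

The rule holds exactly here: the difference is the same to the tenth at both settings; in the gas phase as in the conductor-like model of acetonitrile, the lower reaction energy belongs to the 1,3-dioxolan-2-yl member.

How often such an estimate holds was counted on some computed cases of the class; for further cases it may hold less often.

A basis as small as def2-SVP describes oxidised sulfur poorly. The gas-phase reaction energies are better taken from ωB97M-V/def2-TZVP, which on the same geometries gives -59.5 kcal/mol for the methyl member and -64.0 kcal/mol for the 1,3-dioxolan-2-yl member.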